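Student: When somebody quotes the barrier of this cycloaddition, which number do they mean?

Tutor: Let us start from the drawings. The diene `C[C:5]1=[CH:4]C[CH:2]=[CH:7]1` is a five-membered ring. Its reacting ends are C4 and C2, and a methyl group sits on C5, the neighbour of C4. The alkene `N#C/[CH:6]=[CH:1]\C#N` carries one cyano group on C6 and one on C1, on the same side of the double bond. In the step, C4-C6 forms and C2-C1 forms. C4-C5, C7-C2 and C6-C1 each drop to a single bond, while C5-C7 rises to a double bond. The six reacting atoms make up the ring of the endo transition state, and the product is the bicycle `CC1=C[C@@H]2C[C@H]1[C@H](C#N)[C@@H]2C#N`.

From the structures alone, a forecaster expected an easy reaction. The forecaster reasoned that the cyano groups would pull electron density out of the alkene and that the methyl group would push density into the diene. It reasoned that trading pi bonds for sigma bonds should release much energy, somewhat limited by the bicyclic frame.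

Now we need a convention: the level is ωB97M-V/def2-TZVP//B3LYP-D3(BJ)/def2-SVP in the gas phase and the energies are given in electronic energy, unless something else is named; a barrier is counted from the separated molecules. In that convention the saddle point has a barrier in electronic energy above the separated molecules at ωB97M-V/def2-TZVP//B3LYP-D3(BJ)/def2-SVP in the gas phase that comes to 9.1 kcal/mol. On this height, the blind forecast of 15.0 kcal/mol for the barrier in electronic energy above the separated molecules at ωB97M-V/def2-TZVP//B3LYP-D3(BJ)/def2-SVP in the gas phase lies 5.9 kcal/mol over the calculated value. The blind forecast of -35.0 kcal/mol for the reaction energy in electronic energy between the separate, relaxed molecules of the two sides at ωB97M-V/def2-TZVP//B3LYP-D3(BJ)/def2-SVP in the gas phase lies 0.6 kcal/mol under the calculated value and counts as a hit.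

The same saddle point can be quoted in other kinds of energy. As a start, going from electronic energy to electronic energy with zero-point energy at B3LYP-D3(BJ)/def2-SVP in the gas phase raises the barrier, counted from the separated molecules, by 1.8 kcal/mol. For the thermal step, going from electronic energy to enthalpy at B3LYP-D3(BJ)/def2-SVP in the gas phase raises the barrier, counted from the separated molecules, by 1.1 kcal/mol. Next comes the free energy, where the calculation finds a barrier in free energy (harmonic, 1 atm) above the separated molecules at ωB97M-V/def2-TZVP//B3LYP-D3(BJ)/def2-SVP in the gas phase that comes to 23.8 kcal/mol. The low modes can be handled after Grimme: each vibration's entropy is placed between that of a harmonic oscillator and that of a free rotor, closer to the rotor the softer the vibration is, while zero-point energy and enthalpy stay harmonic. Handled so, the step shows a barrier in free energy (low modes after Grimme, 1 atm) above the separated molecules at ωB97M-V/def2-TZVP//B3LYP-D3(BJ)/def2-SVP in the gas phase that comes to 24.2 kcal/mol. Changing the standard state of the harmonic value leads to a barrier in free energy (harmonic, 1 M) above the separated molecules at ωB97M-V/def2-TZVP//B3LYP-D3(BJ)/def2-SVP in the gas phase that comes to 21.9 kcal/mol.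

The other choice is the starting point of the count. The two partners can form a complex, and a count from there yields a barrier in electronic energy above the complex of the two partners at ωB97M-V/def2-TZVP//B3LYP-D3(BJ)/def2-SVP in the gas phase that comes to 15.7 kcal/mol.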